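Start with the groups at the reacting atoms, in the reaction as drawn: `COC[C:9](=[C:6]=[O:3])[C:8](C)=[O:7].C[C:2](C(F)(F)F)=[O:10]>>COC[C:9]1=[C:8](C)[O:7][C@@:2](C)(C(F)(F)F)[O:10][C:6]1=[O:3]`. The step drawn here, read from left to right, is a [4+2] cycloaddition of an alpha-oxoketene with a carbonyl compound to a 1,3-dioxin-4-one.

What does the left side hold? One molecule, `COC[C:9](=[C:6]=[O:3])[C:8](C)=[O:7]`, has a ketene unit that runs from C9 through C6 to O3. You find two groups on C9: a methoxymethyl group and an acetyl group, whose carbonyl carbon is C8 and whose oxygen is O7. Its partner, `C[C:2](=[O:10])C(F)(F)F`, is a ketone. Its carbonyl carbon C2, double-bonded to O10, carries a methyl group and a trifluoromethyl group.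

And the right side? You now have a single molecule, `COC[C:9]1=[C:8](C)[O:7][C@@:2](C)(C(F)(F)F)[O:10][C:6]1=[O:3]`, which contains one ring of six atoms. Read in order, the ring runs C9, C8, O7, C2, O10, C6 and back to C9.

Which bonds are new? There are two. O7-C2 joins the acetyl oxygen to the ketone's carbonyl carbon, and C6-O10 joins the central ketene carbon to the ketone's oxygen.

What is gone? No bond breaks outright, and what you lose are double bonds. C2-O10 drops to a single bond, O7-C8 drops to a single bond, and C9-C6 drops to a single bond, while C8-C9 rises to a double bond. C6 has two double bonds on the left and one on the right. C2 ends up with four different groups, and the drawing gives it one definite configuration.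

Both reaction energies are differences between the separate, relaxed molecules of the two sides, product side less reactant side; in this class two molecules become one; the geometries, the harmonic frequencies and the energies all come from one level, B3LYP-D3(BJ)/def2-SVP in the gas phase; each species counts as an ideal gas at 1 atm, 298.15 K. The electronic reaction energy of this step, -34.0 kcal/mol, becomes -14.0 kcal/mol in free energy: the correction amounts to +20.0 kcal/mol. +17.0 kcal/mol is the entropy term by itself: two freely moving molecules have become one, which trades translation and rotation for vibration; beside the entropy term stands +3.0 kcal/mol of zero-point energy and thermal enthalpy. Over 22,021 computed steps of every class in which two molecules become one (up to 28 non-hydrogen atoms), the middle one of the corrections is +18.1 kcal/mol; four in five stay between +16.1 kcal/mol and +19.7 kcal/mol; a step of an unknown class can go by this: add 18.1 kcal/mol to its electronic reaction energy, give or take 2.0 kcal/mol. The margin is too narrow for some kinds of joining, though, whose correction is only about 15 kcal/mol. For the 473 steps counted in this class alone the correction has a median of +19.7 kcal/mol and spans +18.8 kcal/mol to +20.5 kcal/mol in four cases of five; the step told here stands inside that range. With the class known, add 19.7 kcal/mol to a further step's electronic reaction energy to get the one in free energy, with a margin of 0.9 kcal/mol (how far that range reaches from its median); the margins told here describe the correction's spread, not the reaction energy's accuracy. The coarser rule, worked on this step, gives -15.9 kcal/mol where the calculation has -14.0 kcal/mol: 1.9 kcal/mol apart, inside the coarser rule's margin of 2.0 kcal/mol. With the class known, -34.0 kcal/mol plus 19.7 kcal/mol comes to -14.3 kcal/mol, which leaves 0.3 kcal/mol to the computed -14.0 kcal/mol, inside the class's margin of 0.9 kcal/mol; here the class's rule comes nearer.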